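A: Begin with what the forecaster could see. It had the two drawn structures, `Oc1[n-:2][c+:7](O)[nH:8][cH:4]1` and `OC1=[C-:4][NH2+:8][C+:7](O)[N-:2]1`, the list of bonds that change, and the level and medium. It had none of the calculated numbers.

B: What do the drawings alone say?

A: A ring of five atoms with two hydroxy groups. H4 sits on the ring carbon C4. N8 is the ring neighbour of C4 and already carries a hydrogen. C4-H4 breaks and N8-H4 forms. In the product C4 is drawn with a negative formal charge and N8, now with two hydrogens, with a positive one.

B: And the reacting atoms?

A: C4, H4 and N8 form a ring of three atoms at the transition state.

B: How did the forecaster argue toward a barrier?

A: The forecaster reasoned that the product, an ylide as drawn, should lie high above the ring it comes from. It reasoned that the hydroxy groups would steady the starting ring, and that the cationic nitrogen would give the carbanionic carbon only limited help. It also expected the bridging hydrogen to overlap poorly with both partners, since a three-centre arrangement could not be linear. The forecaster concluded that the barrier should be very high.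

B: And the position of the transition state?

A: The forecaster inferred that a costly product should pull the transition state toward the product side. It expected the bond from carbon to hydrogen to be stretched and the bond from nitrogen to hydrogen to be fairly short there.

B: Then the geometry. Where does H4 begin and end?

A: The calculation gives a C4-H4 distance of 1.08 Å at the reactant end of the path, and an N8-H4 distance of 1.03 Å at the product end of the path. In between, the saddle point shows lengths of 1.11 Å for N8-H4 and 1.51 Å for C4-H4 at the transition state.

B: Is it a proper saddle point, and what moves in it?

A: The calculation gives a single imaginary frequency of 1024i cm-1. Within that mode, C4-H4 makes up 80% of the stretching of the two forming and breaking bonds in the imaginary mode, and N8-H4 makes up 20% of the stretching of the two forming and breaking bonds in the imaginary mode.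

B: Lengths are one view. What of the bonding itself?

A: A convention is needed here: by bond order is meant the Wiberg bond order in the IAO basis, by charge the IAO charge, at B3LYP-D3(BJ)/def2-SVP. The calculation then gives a bond order of 0.60 for N8-H4 at the transition state and a bond order of 0.25 for C4-H4. As progress, on average the two forming and breaking bonds stand at 72% of their change in bond order.

B: How do the two bonds stand relative to each other?

A: At the transition state, C4-H4 and N8-H4 are about equally far along, and along the path the bonds change in one stage.

B: The ring bonds at C7 are also said to change.

A: The drawings leave them as they are. The calculation gives a bond order of 1.06 for C7-N8 at the transition state and a bond order of 1.61 for C7-N2.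

B: Does H4 travel with charge?

A: For the hydrogen the calculation gives 0.15 e on H4 at the reactant end of the path and 0.31 e on H4 at the transition state. For the carbon it gives -0.21 e on C4 at the reactant end of the path and -0.41 e on C4 at the transition state.

B: Now the energies. On what footing?

A: The convention: unless something else is named, an energy here is an electronic energy at ωB97M-V/def2-TZVP on geometries from B3LYP-D3(BJ)/def2-SVP in the gas phase, and a barrier is counted from the minimum at the reactant end of the path. The calculation gives a barrier of 93.0 kcal/mol in electronic energy above the minimum at the reactant end of the path at ωB97M-V/def2-TZVP//B3LYP-D3(BJ)/def2-SVP in the gas phase.

B: And the product end?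

A: There the calculation gives a reaction energy of 83.2 kcal/mol in electronic energy between the minima at the two ends of the path at ωB97M-V/def2-TZVP//B3LYP-D3(BJ)/def2-SVP in the gas phase.

B: Then the guesses, one at a time. The height?

A: On the height, the blind forecast of 65.0 kcal/mol for the barrier in electronic energy above the minimum at the reactant end of the path at ωB97M-V/def2-TZVP//B3LYP-D3(BJ)/def2-SVP in the gas phase came out 28.0 kcal/mol too low.

B: The position?

A: On that point, the blind forecast that the transition state would be late holds: this is a late transition state.

B: The forming bond?

A: For the hydrogen's new partner, the blind forecast of 1.28 Å for N8-H4 at the transition state came out 0.17 Å too long.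

B: And the breaking one?

A: For the old partner, the forecast of 1.38 Å for C4-H4 came out 0.13 Å too short, which counts as a hit.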